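`[CH:6]#[N+:8][O-:7].CC/[CH:5]=[CH:3]/C=O`

Five atoms carry all the change in this step: O7, N8 and C6 of `[CH:6]#[N+:8][O-:7]`, and C3 and C5 of `CC/[CH:5]=[CH:3]/C=O`. At the saddle point these reacting atoms form a ring of five atoms, and the enal partner is s-trans there.

Read off the drawn structures, C6 is joined to N8 and N8 to O7, so the three-atom piece offers a carbon end and an oxygen end. C3 is the alkene carbon that bears the aldehyde group, and C5 is the one that bears the ethyl group. C6-C3 forms and O7-C5 forms, two new bonds in the same step. C3-C5 drops to a single bond, and C6-N8 drops from a triple to a double bond. The outcome is `CC[C@H:5]1[O:7][N:8]=[CH:6][C@@H:3]1C=O`, with the ethyl group and the aldehyde group on neighbouring ring carbons.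

All structures, the saddle point and the minima on both sides, were optimised at B3LYP-D3(BJ)/def2-SVP in the gas phase. The other levels are single points on those structures.

How high is the barrier for a chemist who only wants one number to plan with, and how does that number depend on the level named beside it? A word on conventions comes before any energy: unless something else is named, an energy here is an electronic energy at B3LYP-D3(BJ)/def2-SVP in the gas phase, and a barrier is counted from the separated molecules.

The geometry's own level yields a 9.5 kcal/mol barrier in electronic energy above the separated molecules at B3LYP-D3(BJ)/def2-SVP in the gas phase. Next in line, the calculation finds a 15.6 kcal/mol barrier in electronic energy above the separated molecules at M06-2X/def2-TZVP//B3LYP-D3(BJ)/def2-SVP in the gas phase. The third level returns a 13.5 kcal/mol barrier in electronic energy above the separated molecules at ωB97X-D/6-311+G(d,p)//B3LYP-D3(BJ)/def2-SVP in the gas phase.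

What does the ring closure release? For the geometry's own level the answer is a reaction energy of -38.3 kcal/mol in electronic energy between the separate, relaxed molecules of the two sides at B3LYP-D3(BJ)/def2-SVP in the gas phase. The second level has a reaction energy of -41.2 kcal/mol in electronic energy between the separate, relaxed molecules of the two sides at M06-2X/def2-TZVP//B3LYP-D3(BJ)/def2-SVP in the gas phase. The third has a reaction energy of -41.7 kcal/mol in electronic energy between the separate, relaxed molecules of the two sides at ωB97X-D/6-311+G(d,p)//B3LYP-D3(BJ)/def2-SVP in the gas phase.

Now the shifts of the barrier against the geometry's own level, in the same order. Going from B3LYP-D3(BJ)/def2-SVP to M06-2X/def2-TZVP//B3LYP-D3(BJ)/def2-SVP, in electronic energy in the gas phase, raises the barrier, counted from the separated molecules, by 6.1 kcal/mol. Going from B3LYP-D3(BJ)/def2-SVP to ωB97X-D/6-311+G(d,p)//B3LYP-D3(BJ)/def2-SVP, in electronic energy in the gas phase, raises the barrier, counted from the separated molecules, by 4.0 kcal/mol.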